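The 2-fluorophenyl member: `C[C@H:2]1[CH:1]=[C:8](c2ccccc2F)[CH2:9][S:7]1(=O)=O>>C/[CH:2]=[CH:1]/[C:8](c1ccccc1F)=[CH2:9].O=[S:7]=O`

The acetoxymethyl member: `CC(=O)OC[C:8]1=[CH:1][C@H:2](C)[S:7](=O)(=O)[CH2:9]1>>CC(=O)OC[C:8](/[CH:1]=[CH:2]/C)=[CH2:9].O=[S:7]=O`

Each of the two reactions drawn here, read from left to right, is a cheletropic loss of sulfur dioxide from a 3-sulfolene to a diene.

Same in both members: a five-membered ring of one sulfur and four carbons, with one double bond in the ring. Atom by atom the ring runs S7, C2, C1, C8, C9 and back to S7. S7 is a sulfone sulfur with two oxygens on it. C2 carries a methyl group and is a stereocentre as drawn, C1 and C8 are the two ends of the double bond, and C9 is a ring methylene. Two bonds break, C2-S7 and C9-S7, which are the two ring bonds at sulfur. No new connection forms between atoms. In the carbon part, C2-C1 rises to a double bond, C8-C9 rises to a double bond, and C1-C8 drops to a single bond.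

The one change between the members is the group on C8. In the 2-fluorophenyl member, C8 carries a benzene ring, attached through one ring carbon, with a fluorine on the neighbouring ring carbon. In the acetoxymethyl member, C8 carries a methylene carbon bonded to the oxygen of an acetate ester. So the varied group stands on a reacting atom: C8 belongs to both C1-C8 and C8-C9, and it is the direct neighbour of C9, one of the two carbons that part from S7. The bond from C8 to the group stays as drawn.

Each reaction gives sulfur dioxide, made up of S7 and its two oxygens, and an open-chain diene with the carbon chain C2, C1, C8, C9, the methyl group on C2, that member's group on C8, and C9 as a methylene end.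

The numbers compared are barriers at B3LYP-D3(BJ)/def2-SVP in the gas phase; the geometries come from B3LYP-D3(BJ)/def2-SVP for both kinds of energy, the harmonic frequencies from the same level; for either member a barrier is the height above the reactant at its lowest located minimum; a gap is called only where it is larger than 1.0 kcal/mol; the free energies are for 298.15 K, each molecule taken as an ideal gas at 1 atm.

In electronic energy, the 2-fluorophenyl member has a barrier of 19.8 kcal/mol and the acetoxymethyl member one of 16.2 kcal/mol: the two lie 3.6 kcal/mol apart, and the acetoxymethyl member has the lower barrier.

In free energy the calculation gives 16.7 kcal/mol for the 2-fluorophenyl member and 15.0 kcal/mol for the acetoxymethyl member; the acetoxymethyl member's is the lower by 1.7 kcal/mol.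

Between electronic energy and free energy the two barriers move by -3.1 kcal/mol (the 2-fluorophenyl member) and -1.2 kcal/mol (the acetoxymethyl member): the gap (the acetoxymethyl member's barrier less the 2-fluorophenyl member's) goes from -3.6 kcal/mol to -1.7 kcal/mol and so moves by 1.9 kcal/mol.

With 397 pairs of 293 reactions of this class counted, a barrier's move has a median size of 2.5 kcal/mol, a gap's move one of 0.4 kcal/mol, and eight of ten gaps move by no more than 1.2 kcal/mol; of the 225 pairs whose gap is called in electronic energy, the order in free energy is the same in 179, the reverse in none and too close to call in 46; this pair is among those counted.

Turning to a further pair of the class, take the gap in electronic energy as the estimate of the gap in free energy, usually to within 1.2 kcal/mol; a single barrier is another matter: its median move, 2.5 kcal/mol, is at least twice the gap's, 0.4 kcal/mol; how true the harmonic treatment is lies outside these numbers.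

With 1.9 kcal/mol, the move of this pair's gap lies beyond the allowance of 1.2 kcal/mol; the acetoxymethyl member has the lower barrier in electronic energy and in free energy alike: the order holds.

How often such an estimate holds was counted on some computed cases of the class; for further cases it may hold less often.

With the geometries unchanged, a better level, ωB97M-V/def2-TZVP, gives electronic barriers of 32.6 kcal/mol for the 2-fluorophenyl member and 30.7 kcal/mol for the acetoxymethyl member. In free energy, by the same corrections as above, they become 29.5 kcal/mol for the 2-fluorophenyl member and 29.5 kcal/mol for the acetoxymethyl member, so there the two barriers are too close to rank.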